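Two bonds have to form and one has to break in `N#CC[C:4](CC#N)=[O+:7][O-:8].c1coc(C[NH2:9])c1>>N#CC[C:4](CC#N)([O:7][OH:8])[NH:9]Cc1ccco1`: C4-N9 and O8-H9 form, and N9-H9 breaks. As drawn, from left to right, this step is an addition of an N-H bond across a carbonyl oxide. Partner A is `N#CC[C:4](CC#N)=[O+:7][O-:8]`, which bears C4, O7 and O8, and partner B is `[NH2:9]Cc1ccco1`, which bears H9 and N9.

C4 carries two methylene groups, each capped by a cyano group, and a double bond to O7. O7 bears a formal positive charge and O8 a formal negative one. N9 bears two hydrogens, and its remaining bond runs through a methylene group to a furan ring. In the product C4 carries both N9 and O7, O8 holds the former H9, and C4-O7 drops to a single bond.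

How long are the three bonds at the saddle point? The optimised structure, which has a single imaginary frequency of 147i cm-1, shows lengths of 2.13 Å for C4-N9 and 1.88 Å for O8-H9 and 1.04 Å for N9-H9 at the transition state. The path begins with N9-H9 measuring 1.02 Å at the reactant end of the path.

The charges are IAO charges and the bond orders are of Wiberg's kind, in the IAO basis, at B3LYP-D3(BJ)/def2-SVP. Which of the two new bonds has come further at the saddle point? At the transition state, C4-N9 is further along than O8-H9, because the bond order of C4-N9 at the transition state, 0.33, is larger than that of O8-H9, 0.09.

And the bond that has to break? N9-H9 has made 11% of its change in bond order at the transition state, and at the transition state, C4-N9 is further along than N9-H9.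

Where on the path does this put the saddle point? The three forming and breaking bonds have made 17% of their change in bond order on average at the transition state, and the transition state is early.

Which partner gives electrons on the way there? Partner B has given up 0.24 e of charge at the transition state. For the nitrogen itself, the path has N9 with a charge of -0.56 e at the reactant end of the path and then N9 with a charge of -0.44 e at the transition state. Among the frontier orbitals, the gap from the HOMO of partner B to the LUMO of partner A at B3LYP-D3(BJ)/def2-SVP, 3.0 eV, is smaller than the gap from the HOMO of partner A to the LUMO of partner B at B3LYP-D3(BJ)/def2-SVP, 7.6 eV.

Energies come next, and unless something else is named, an energy here is an electronic energy at M06-2X/def2-TZVP on geometries from B3LYP-D3(BJ)/def2-SVP in the gas phase and a barrier is counted from the separated molecules. What does it cost to bend each partner into its shape at the saddle point? The electronic distortion energy of partner B at B3LYP-D3(BJ)/def2-SVP in the gas phase, 3.4 kcal/mol, is smaller than that of partner A, 14.2 kcal/mol. Against that cost stands an electronic interaction energy of -30.9 kcal/mol between the two distorted partners at the transition state at B3LYP-D3(BJ)/def2-SVP in the gas phase.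

How high is the barrier of the step? The calculation gives a barrier that comes to -7.9 kcal/mol in electronic energy above the separated molecules at M06-2X/def2-TZVP//B3LYP-D3(BJ)/def2-SVP in the gas phase. The same saddle point carries a barrier that comes to 4.3 kcal/mol in electronic energy above the complex of the two partners at M06-2X/def2-TZVP//B3LYP-D3(BJ)/def2-SVP in the gas phase. Counted from the separated molecules this barrier is negative: the two first bind to a complex 12.2 kcal/mol below them, and the saddle point still lies below where they started.

Where does the step end? It ends in `N#CCC(CC#N)(NCc1ccco1)OO`, with a -55.2 kcal/mol reaction energy in electronic energy between the separate, relaxed molecules of the two sides at M06-2X/def2-TZVP//B3LYP-D3(BJ)/def2-SVP in the gas phase.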